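`CS(=O)(=O)c1cccc(-c2nc(N)c3cc([CH2:8][N:3]4[CH2:2][CH2:6][CH:4]([F:5])[CH2:1][CH2:7]4)sc3n2)c1`

Start with the neighbours of the ring: the methylene C8 joins N3 to a thiophene fused to a pyrimidine, and F5 sits on C4, across the ring from N3. Further out, the pyrimidine carries an amino group and a phenyl ring bearing a methyl sulfone. You asked what it takes for this ring to leave its chair, and the drawing is the place to begin.

`CS(=O)(=O)c1cccc(-c2nc(N)c3cc([CH2:8][N:3]4[CH2:2][CH2:6][CH:4]([F:5])[CH2:1][CH2:7]4)sc3n2)c1`

The moving part is the ring itself, read atom by atom as C6-C2-N3-C7-C1-C4, with C4 bonded back to C6. The motion is a piperidine ring leaving its chair. C8 on N3 is equatorial and F5 on C4 is axial in the starting chair. The ring starts as a chair and ends as a twist-boat.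

The forecaster, given only the drawing and the motion, began from the familiar price of leaving a chair: torsions around a saturated ring must pass through eclipsing at a crest like a half-chair, then relax partly into the flexible twist form. Taking a cyclohexane-like ring as the baseline, the forecaster reasoned that N3 trims the torsional penalty a little, because the bonds at nitrogen carry fewer hydrogens and nitrogen can flatten or adjust. C8 looked comfortable at the start, and the forecaster saw it taking a pseudo-equatorial place in the twist form, adding little strain, with the aromatic arm too far away to touch the ring much. The sulfone and the aminopyrimidine were set aside as remote spectators. F5 seemed small enough to give the starting chair only mild gauche and dipolar character, and the forecaster judged that losing its weak axial contacts in the twist form would trim the end energy a little. The forecast therefore stayed near the cyclohexane-like baseline for both the barrier and the end.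

Gas phase and electronic energy hold throughout, and the start of the turn is the zero. Trained on ωB97M-V/def2-TZVPD data, the neural network potential OrbMol v2 supplied geometries and energies; only one starting conformer was followed.

The calculation finds a climb of 10.9 kcal/mol to the saddle point and a barrier of 4.4 kcal/mol for the way back. The end lies 6.5 kcal/mol above the start. On the barrier the forecaster said 10.3 kcal/mol, which is 0.6 kcal/mol too low. The guess for end minus start, 5.2 kcal/mol, lay 1.3 kcal/mol too low.

Now follow the geometry along the path. In the chair the total pucker of the ring is 0.57 Å, at the transition state 0.60 Å, in the twist-boat 0.78 Å. The total of the bond angles around N3 goes from about 340° in the chair to 336° at the transition state and to about 340° in the twist-boat. Other ways out of this chair, and the other chair, were not computed.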